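On seeing `COCC[S:4]C.CCC[CH2:1][Cl:3]>>CCC[CH2:1][S@@+:4](C)CCOC.[Cl-:3]`, the forecaster reasoned that a neutral sulfide meeting an unactivated primary chloride would be a rather sluggish combination. The step drawn here, read from left to right, is a bimolecular alkylation of a sulfide by an alkyl halide to a sulfonium salt. Partner A is `COCC[S:4]C`, which bears S4, and partner B is `CCC[CH2:1][Cl:3]`, which bears C1 and Cl3. S4 carries a methyl group and a methoxyethyl chain, whose oxygen stands two carbons away from S4. C1 is the end carbon of a butyl chain and bears Cl3. The S4-C1 bond forms and the C1-Cl3 bond breaks, so two neutral molecules give a sulfonium cation and a chloride anion.

The forecaster reasoned that sulfur would be a soft and reasonably good nucleophile, but it thought that the groups on S4 would give no special activation. It reasoned that the ether oxygen would lie too remote to assist the attack directly. The propyl chain on C1 should offer neither stabilization of positive charge nor hindrance beyond that of any primary carbon. The forecaster judged that a polar continuum would stabilize the separating charges, and it thought that this would lower the barrier without removing the sluggishness. Chloride was thought to be an adequate leaving group and no excellent one. The forecaster reasoned that C1-Cl3 would have to stretch a fair amount for sulfur to take over. The forecaster inferred a value for the barrier from these points. At the transition state, C1-Cl3 should be clearly stretched beyond its normal length, and S4-C1 should stay noticeably longer than a formed sulfonium bond. The forecaster pictured a central transition state.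

Now to the calculation. For everything that comes next, energies are given in electronic energy at B3LYP-D3(BJ)/ma-def2-SVP (with p functions on hydrogen) in a conductor-like polarizable continuum model of acetonitrile, unless something else is named, and a barrier is counted from the complex of the two partners; the geometries were optimised in that medium too. The path has a single stage. Among the frontier orbitals, partner A has the HOMO of partner A at -6.3 eV, and partner B has the LUMO of partner B at 0.1 eV. The pairing of the two orbitals across the partners comes next: the gap from the HOMO of partner A to the LUMO of partner B, 6.4 eV, is smaller than the gap from the HOMO of partner B to the LUMO of partner A, 8.5 eV. The cost of reshaping the partners is the following question, and here the electronic distortion energy of partner A at B3LYP-D3(BJ)/ma-def2-SVP (with p functions on hydrogen) in a conductor-like polarizable continuum model of acetonitrile, 0.1 kcal/mol, is smaller than that of partner B, 23.3 kcal/mol. Set against this cost stands an electronic interaction energy of -11.0 kcal/mol between the two distorted partners at the transition state at B3LYP-D3(BJ)/ma-def2-SVP (with p functions on hydrogen) in a conductor-like polarizable continuum model of acetonitrile.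

The climb from the complex comes out as a 16.3 kcal/mol barrier in electronic energy above the complex of the two partners at B3LYP-D3(BJ)/ma-def2-SVP (with p functions on hydrogen) in a conductor-like polarizable continuum model of acetonitrile. The blind forecast of 25.0 kcal/mol for the barrier in electronic energy above the complex of the two partners at B3LYP-D3(BJ)/ma-def2-SVP (with p functions on hydrogen) in a conductor-like polarizable continuum model of acetonitrile came out 8.7 kcal/mol too high. For the step as a whole, the calculation has a reaction energy in electronic energy between the minima at the two ends of the path at B3LYP-D3(BJ)/ma-def2-SVP (with p functions on hydrogen) in a conductor-like polarizable continuum model of acetonitrile that comes to -9.7 kcal/mol.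

The geometry of the bond that breaks comes next. Along the path appear C1-Cl3 at 1.84 Å at the reactant end of the path and C1-Cl3 at 2.40 Å at the transition state. The forecast of 2.35 Å for C1-Cl3 came out 0.05 Å too short, which counts as a hit. The new bond appears with S4-C1 at 1.84 Å at the product end of the path and S4-C1 at 2.55 Å at the transition state. The forecast of 2.45 Å for S4-C1 came out 0.10 Å too short, which counts as a hit.

What of the electrons? Here bond orders are Wiberg bond orders in the IAO basis and charges are IAO charges. The chlorine atom Cl3 shows a charge of -0.19 e on Cl3 at the reactant end of the path and a charge of -0.67 e on Cl3 at the transition state. The sulfur atom S4 shows a charge of 0.03 e on S4 at the reactant end of the path and a charge of 0.23 e on S4 at the transition state. Between the molecules, partner A has given up 0.28 e of charge at the transition state, and partner B has taken up 0.28 e of charge at the transition state.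

The optimised saddle point has a bond order of 0.35 for S4-C1 at the transition state and a bond order of 0.43 for C1-Cl3. How far have the two bonds come? S4-C1 stands at 37% of its change in bond order, and C1-Cl3 stands at 55% of its change in bond order. In the mean, the two forming and breaking bonds have made 46% of their change in bond order on average, and the calculation assigns a synchronicity of 0.80 at the transition state. The blind forecast that the transition state would be central holds: the saddle point is central. With the geometries unchanged, a better level, ωB97M-V/def2-TZVP, gives this step a barrier of 23.8 kcal/mol.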